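What happens to the atoms in this step, and how far does its barrier depend on the way it is computed?

Let us begin with the drawing, `Fc1ccc([C:1]#[N+:2][CH2-:9])cc1.c1ccc([C:3]#[CH:6])nc1>>Fc1ccc([C:1]2=[N:2][CH2:9][C:3](c3ccccn3)=[CH:6]2)cc1`, and look at what sits at each reacting atom. As drawn, from left to right, this step is a 1,3-dipolar cycloaddition of a nitrile ylide to an alkyne.

In the ylide `[CH2-:9][N+:2]#[C:1]c1ccc(F)cc1`, C1 carries a phenyl ring with a fluorine para to it and is triply bonded to N2, which has a formal positive charge. N2 also carries C9, a methylene end with two hydrogens and a formal negative charge. In the alkyne `[CH:6]#[C:3]c1ccccn1`, C3 carries a pyridine ring, attached through the ring carbon next to the ring nitrogen, and that nitrogen stands two bonds from C3. C6, at the other end of the triple bond, carries one hydrogen.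

Two bonds form. C1-C6 joins the carbon with the fluorophenyl group to the alkyne carbon with the hydrogen, and C9-C3 joins the methylene end to the alkyne carbon with the pyridine ring. The product `Fc1ccc([C:1]2=[N:2][CH2:9][C:3](c3ccccn3)=[CH:6]2)cc1` holds a new five-membered ring made of C1, N2, C9, C3 and C6, neutral as drawn, with C6-C3 now a double bond and a carbon-nitrogen double bond at C1.

The geometries come from B3LYP-D3(BJ)/def2-SVP; the barriers, electronic energies in the gas phase, count from the separated molecules. Between M06-2X/def2-TZVP and ωB97M-V/def2-TZVP this step's barrier moves by -0.3 kcal/mol: from 6.2 kcal/mol to 5.9 kcal/mol. In its class, 143 steps computed alike, the same change comes to -0.4 kcal/mol in the median and to between -0.7 kcal/mol and 0.0 kcal/mol in eight of ten: this step lies inside that span. A small median move, -0.4 kcal/mol: the allowance is what to mind; the barrier at ωB97M-V/def2-TZVP of a next step computed alike is estimated by its barrier at M06-2X/def2-TZVP with the class's median added, give or take 0.4 kcal/mol: eight of ten or more of the counted steps lay inside. Left as it stands, this step's 6.2 kcal/mol at M06-2X/def2-TZVP lies 0.3 kcal/mol from its barrier at ωB97M-V/def2-TZVP; the sum with the median, 5.8 kcal/mol, is 0.1 kcal/mol off, within the allowance. None of the 143 steps counted is this step.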